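`C/[CH:5]=[CH:7]/[N:3]=[C:6]=O`

Bonds to sort out: C7-C6, C5-N3, C7-C5 and N3-C6, all in `C/[CH:5]=[CH:7]/[N:3]=[C:6]=O>>C[C@H:5]1[N:3]2[C:6](=O)[C@@H:7]21`. A class here gathers steps in which the same bonds change; in this step a carbon-carbon bond forms, a carbon-nitrogen bond forms, a carbon-carbon double bond becomes a single bond and a carbon-nitrogen double bond becomes a single bond; its fellow members are steps that start from one molecule, from a public data set, recomputed here. The class takes in which changing bonds share an atom and leaves out all else in a structure; in size the members go up to 9 non-hydrogen atoms.

The reactant, `C/[CH:5]=[CH:7]/[N:3]=[C:6]=O`, is an open chain, propenyl isocyanate. C5 carries the methyl group and one hydrogen, C7 carries one hydrogen and N3, and the double bond between C5 and C7 is drawn trans. N3 links C7 to C6, and C6 is the middle carbon of the isocyanate, double-bonded to N3 and to oxygen.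

Now the changes. C7-C6 forms, tying the alkene carbon C7 to the isocyanate carbon. C5-N3 forms, tying the methyl-bearing alkene carbon to the nitrogen. C7-C5 drops to a single bond, and N3-C6 drops to a single bond. Nothing is drawn as breaking outright.

The product, `C[C@@H:5]1[C@H:7]2[C:6](=O)[N:3]12`, has two new three-membered rings sharing the C7-N3 bond: an aziridine ring of C5, N3 and C7, and a lactam ring of C6, N3 and C7 with the carbonyl on C6. N3 now has three single bonds, all in rings, and C5 and C7 are stereocentres.

Counted from the minimum at the reactant end of the path: electronic energies, gas phase, geometries from B3LYP-D3(BJ)/def2-SVP throughout. This step's barrier reads 74.6 kcal/mol at B3LYP-D3(BJ)/def2-SVP and 68.0 kcal/mol at ωB97M-V/def2-TZVP, a move by -6.6 kcal/mol. Its class, 91 steps computed alike, has a median of -2.8 kcal/mol for that change, with eight of ten from -6.6 kcal/mol to +1.3 kcal/mol: this step lies at the lower edge of that span. Here the allowance outweighs the class's median move, -2.8 kcal/mol; take the barrier at B3LYP-D3(BJ)/def2-SVP of a next step computed alike and add the median of its class; the barrier at ωB97M-V/def2-TZVP should lie within 4.1 kcal/mol of that: the sum lay that near in eight of ten or more of the steps counted. Taken as it is, this step's barrier at B3LYP-D3(BJ)/def2-SVP misses the one at ωB97M-V/def2-TZVP by 6.6 kcal/mol; the sum with the median, 71.8 kcal/mol, is 3.8 kcal/mol off, within the allowance. This step is itself among the 91 steps counted.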